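The structures as drawn open the step: `COC[NH2+:9][BH3-:5].C1CC([N:7]=[CH2:8])C1>>COC[NH:9][BH2:5].C1CC([NH:7][CH3:8])C1`. As drawn, from left to right, this step is a transfer of two hydrogens from an amine borane to an imine. In the amine borane `[BH3-:5][NH2+:9]COC`, N9 carries a methoxymethyl group, the hydrogen H9, a second hydrogen and the boron B5, and its formal charge is positive. The oxygen of the methoxymethyl group stands one carbon away from N9. B5 carries H5 and two further hydrogens, and its formal charge is negative. In the imine `[CH2:8]=[N:7]C1CCC1`, N7 bears a cyclobutyl group and is doubly bonded to C8, a methylene end. Two bonds form and two break, all of them bonds to hydrogen: H9-N9 breaks and H9-N7 forms, while B5-H5 breaks and H5-C8 forms. C8-N7 drops to a single bond. In the amine `[CH3:8][NH:7]C1CCC1`, N7 now bears the former H9, and C8 is a methyl group that bears the former H5. In `[BH2:5][NH:9]COC`, N9 now bears one hydrogen and B5 two, and neither atom has a formal charge. In the steps of this class two molecules meet at the saddle point; either barrier is a height above the separated molecules; energies, harmonic frequencies and geometries are from B3LYP-D3(BJ)/def2-SVP, gas phase. At absolute zero the vibrations still hold energy, the zero-point energy; its change up to the saddle point corrects the electronic barrier. A correction of -1.4 kcal/mol leads from this step's barrier of 4.2 kcal/mol in electronic energy to 2.8 kcal/mol with zero-point energy. Four in five corrections among 113 counted steps of this class fall between -1.9 kcal/mol and -0.8 kcal/mol; the median is -1.4 kcal/mol; the step told here lies inside that range. Expect a further step's barrier with zero-point energy to be its electronic barrier less 1.4 kcal/mol, with a margin of 0.6 kcal/mol, as in at least four of five counted steps of the class. On this step the rule predicts 2.8 kcal/mol, the calculation finds 2.8 kcal/mol, 0.0 kcal/mol away, inside the margin. B3LYP-D3(BJ)/def2-SVP puts this step's electronic barrier too low: on the same geometries ωB97M-V/def2-TZVP gives 13.3 kcal/mol.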